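The groups at the reacting atoms can be read straight off the drawing: `CCC/[C:9](=[N:6]\C)[O:2][c:1]1ccccc1>>CCC[C:9]([N:6](C)[c:1]1ccccc1)=[O:2]`.

As drawn, from left to right, this step is a Chapman rearrangement.

What is the reactant? It is an imidate. C9 carries a propyl chain, is double-bonded to N6 and single-bonded to O2. N6 carries a methyl group. O2 links C9 to C1, a carbon of the phenyl ring that carries no hydrogen.

What is the product? It is an amide. O2 is now the carbonyl oxygen on C9, and N6 is bonded to the propyl-bearing carbonyl carbon, its methyl group and the phenyl ring through C1.

Which bonds change? C1-O2 breaks and C1-N6 forms, and C1 passes from O2 to N6. O2-C9 rises to a double bond, and C9-N6 drops to a single bond.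

How are the two ends of this change linked? O2 and N6 both stand on C9, so the old and the new bond to C1 lie at the two ends of the chain O2-C9-N6.

As its zero a barrier has the reactant at its lowest located minimum; every structure stays as optimised in the gas phase; a solvent model changes the energy alone; barriers are told in electronic energy, at B3LYP-D3(BJ)/def2-SVP.

From the gas phase to a conductor-like polarizable continuum model of acetonitrile this step's barrier goes from 40.9 kcal/mol to 38.8 kcal/mol: a change of -2.1 kcal/mol.

Looking at all 151 counted steps of this class, a median shift of -2.1 kcal/mol is found, and a span of -3.5 kcal/mol to -1.1 kcal/mol for eight of ten; this step belongs to those counted and lies within that span.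

Turning to a further step of this class, take 2.1 kcal/mol off its barrier in the gas phase to estimate the one in the conductor-like model of acetonitrile, the margin being 1.4 kcal/mol, the farthest that the span runs from its median; the margin tells how well the one medium's barrier can stand in for the other's, nothing on the continuum model's accuracy; the margin of this class is larger than half of its median shift (1.4 kcal/mol against 2.1 kcal/mol): in eight of ten counted steps the barrier shifts the same way, by -3.5 kcal/mol at one end and -1.1 kcal/mol at the other.

For the step at hand, 40.9 kcal/mol less 2.1 kcal/mol gives 38.8 kcal/mol, the very value computed in the conductor-like model of acetonitrile, to the tenth; with nothing taken off the gap would be 2.1 kcal/mol.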